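`c1(O)nc(-c2ncccc2)n[c:7](c1O)[C:3](=[O:4])[N:2]([CH3:5])[CH2:6][CH:1]1CCCCC1`

A pyrimidine ring carries a pyridine ring, joined carbon to carbon through the pyridine carbon beside its ring nitrogen, and a cyclohexane ring stands apart at the end of the amide arm, tied through C1 to the methylene C6.

`c1(O)nc(-c2ncccc2)n[c:7](c1O)[C:3](=[O:4])[N:2]([CH3:5])[CH2:6][CH:1]1CCCCC1`

Two hydroxyl groups sit on neighbouring pyrimidine carbons, one of them beside C7, and C7 holds the carbonyl carbon C3. No bond forms or breaks: this is a turn around the bond from carbon to nitrogen in a tertiary amide. The axis is C3-N2, and N2 bears the methyl C5 and the methylene C6. OrbMol v2 (a neural network potential) produced both energies and geometries.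

The forecaster, given the drawing, the kind of step and a note on the starting form but no number, reasoned that the barrier came mostly from losing the donation of the N2 lone pair into the carbonyl, as in a simple tertiary amide in the gas phase. It judged that the ring hydroxyl beside C7 could donate a hydrogen bond to O4, holding the carbonyl near the ring plane and making it a stronger acceptor. It added that the electron-poor ring pulled on C3 and strengthened the resonance to be broken, while the side of C7 facing the ring nitrogen carried no hydrogen, leaving the starting form little strain for twisting to release. It therefore placed the barrier somewhat above that of the simple amide. For the end states, it saw C6 facing the ring at the start and C5 at the end, and reasoned that the cyclohexyl arm could turn away, taking the two as almost equal, with the end marginally lower for the methyl facing the ring. At the saddle it pictured N2 going pyramidal and C3-N2 stretching as the bond lost its double character.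

What does the turn cost? Barriers start from the starting minimum, in gas-phase electronic energy, where nothing else is named. The calculation returns a 23.5 kcal/mol barrier in electronic energy. The path was followed from one initial conformer. The profile also holds a barrier of 22.8 kcal/mol in free energy (298 K, one atmosphere, low modes after Grimme), alongside a barrier of 20.9 kcal/mol in electronic energy for the way back. On the barrier in electronic energy the forecaster offered 18.0 kcal/mol, which is 5.5 kcal/mol too low.

Where do the two ends lie? The end lies 2.6 kcal/mol above the start in electronic energy, and in free energy at 298 K, end minus start is 2.3 kcal/mol. For end minus start in electronic energy the forecast stood at -0.3 kcal/mol, 2.9 kcal/mol too low. OrbMol v2 was built to copy ωB97M-V with def2-TZVPD. Before the turn C5 stands on the side of O4, and after the turn C6 does.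

How does the geometry move? Before the turn C3-N2 is 1.34 Å, at the saddle point 1.41 Å, after the turn 1.34 Å. The guess for the axis at the saddle point, 1.45 Å, turned out 0.04 Å too long. C3-O4 runs from 1.24 Å before the turn to 1.22 Å at the saddle point and to 1.24 Å after the turn. At the transition state the sum of the three bond angles at N2 comes to about 340°; it is 358° before the turn and 360° after the turn. Before the turn the torsion angle O4-C3-N2-C5 is about 0°, at the transition state 68°, after the turn about 175°, and the dihedral angle O4-C3-N2-C6 runs from about -160° through -65° in the transition state to about -5°. At the transition state both groups on N2 lean toward O4, one on each face of the carbonyl plane. The group joined through C6-C1 turns as well, and C3-C7 turns as well on the way. Just one of the two paths over the top was computed.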